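`Fc1ccc([C@H:5]2[CH:3]=[CH:8][S:4]2)cc1`

What happens to this ring opening when the 4-fluorophenyl group on C5 is exchanged for a 2-furyl group?

Let us go slowly, beginning with what stays the same in both reactions. Each starts from a four-membered ring of one sulfur and three carbons, and each ends as an open chain with a carbon-sulfur double bond at its far end. Here is the 4-fluorophenyl member as drawn, `Fc1ccc([C@H:5]2[CH:3]=[CH:8][S:4]2)cc1>>Fc1ccc(/[CH:5]=[CH:3]/[CH:8]=[S:4])cc1`, and here is the 2-furyl member, `c1coc([C@@H:5]2[CH:3]=[CH:8][S:4]2)c1>>c1coc(/[CH:5]=[CH:3]/[CH:8]=[S:4])c1`.

Read the labels in either drawing. S4 is bonded to C5 and to C8, and C5 is bonded to C3. In both reactions, S4-C5 breaks. C8-C3 drops to a single bond, while S4-C8 and C3-C5 each rise to a double bond.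

Only the group on C5 differs. One member carries a six-membered carbon ring bearing fluorine there, and the other a five-membered ring holding one oxygen. That group stands directly on an atom that loses a bond, so the change sits right at the reacting centre.

This leaves several open questions. How high is each barrier? How far has the breaking bond come at each transition state? What charge sits on C5 there? Where does each step end?

Take the energy question now. What follows is electronic energy at ωB97M-V/def2-TZVP on geometries from B3LYP-D3(BJ)/def2-SVP in the gas phase, with each barrier counted from the reactant at its lowest located minimum, wherever nothing else is named. For the barrier itself, going from the 4-fluorophenyl member to the 2-furyl member lowers the barrier in electronic energy above the reactant at its lowest located minimum at ωB97M-V/def2-TZVP//B3LYP-D3(BJ)/def2-SVP in the gas phase by 1.4 kcal/mol, from 21.6 kcal/mol to 20.2 kcal/mol.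

Next, look inside the two transition states. The charges are IAO charges and the bond orders are of Wiberg's kind, in the IAO basis, at B3LYP-D3(BJ)/def2-SVP. Along the path, the transition state is central in both members. The exchanged group stands at one end of the breaking bond, S4-C5, and S4 stands at the other. For this bond and this sulfur, the two members are about the same in the share of its change in bond order that S4-C5 has made and the charge on S4, all at the transition state.

Now move to the atom that carries the group. On this atom, the charge on C5 at the transition state of the 2-furyl member, -0.07 e, is more negative than that at the transition state of the 4-fluorophenyl member, -0.04 e.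

That leaves the end of the step, the open chain. For the two products, the reaction energy in electronic energy between the reactant and the product, each at its lowest located minimum at ωB97M-V/def2-TZVP//B3LYP-D3(BJ)/def2-SVP in the gas phase for the 2-furyl member, -9.2 kcal/mol, is lower than that for the 4-fluorophenyl member, -7.1 kcal/mol.

A final look at the barrier closes the comparison: the barrier in electronic energy above the reactant at its lowest located minimum at B3LYP-D3(BJ)/def2-SVP in the gas phase for the 4-fluorophenyl member, 14.0 kcal/mol, is higher than that for the 2-furyl member, 11.7 kcal/mol.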